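`[H]/[N:2]=[CH:3]/C.C/[CH:7]=[C:9](\C)N`

Four atoms make up the ring in which the bonds change: N2, C3, C7 and C9. What has to be known at the outset is how those four are connected, and the reaction as drawn settles that much: `[H]/[N:2]=[CH:3]/C.C/[CH:7]=[C:9](\C)N>>C[CH:3]1[NH:2][C:9](C)(N)[CH:7]1C`. The first molecule carries a carbon-nitrogen double bond, C3-N2, with a hydrogen on N2 and a methyl group on C3. The second carries a carbon-carbon double bond, C9-C7, with a methyl group on C7 and, on C9, a methyl group and an amino group.

Which atoms end up joined? Reading across the arrow, two bonds form: C7-C3 and C9-N2. C9-C7 drops to a single bond, and C3-N2 drops to a single bond. The new ring therefore runs from N2 to C3, on to C7, on to C9 and back to N2. The product as drawn holds a ring of four atoms, three carbons and one nitrogen. Every atom of the two molecules is found again in that product: the hydrogen stays on N2, the amino group stays on C9, and each methyl group stays where it was.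

A drawing shows where the atoms begin and where they end, and it carries no energy and no distance. So the open questions have to be put plainly. How high does the energy stand at a given place on the path, and where are the atoms there? Where does the transition state lie, and how high is it? Does the path pass through an intermediate? What separates the two ends in energy?

The terms need fixing next. What follows is electronic energy at B3LYP-D3(BJ)/def2-SVP in the gas phase wherever nothing else is named, with each barrier counted from the complex of the two partners. For the bonds, the charges are IAO charges and the bond orders are of Wiberg's kind, in the IAO basis.

A sceptic wants atoms in place of adjectives, so the place to begin is the distance between C7 and C3 and the distance between C9 and N2, each with its bond order. In the calculation, at 25% of the stretch of the path in which the bonds change the electronic energy at B3LYP-D3(BJ)/def2-SVP in the gas phase is 41.0 kcal/mol above the complex of the two partners, with C7-C3 at 2.08 Å (bond order 0.23), C9-N2 at 2.46 Å (0.02).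

Next in question is the top of the climb. Where along the stretch does it come? The transition state comes at 42% of the stretch of the path in which the bonds change. And what grade does that position earn? Judged by how far the bond changes have come, the transition state is early. Does the path climb once, or does it pass through an intermediate on the way? The path has a single stage.

How high, then, is that top? The saddle point carries a barrier in electronic energy above the complex of the two partners at B3LYP-D3(BJ)/def2-SVP in the gas phase that comes to 53.9 kcal/mol. Beside it stands a barrier in electronic energy above the complex of the two partners at ωB97M-V/def2-TZVP//B3LYP-D3(BJ)/def2-SVP in the gas phase that comes to 53.4 kcal/mol.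

Past the top, the same two distances need checking again, with their bond orders. What stands between C7 and C3 now, and between C9 and N2? At 75% of the stretch of the path in which the bonds change the electronic energy at B3LYP-D3(BJ)/def2-SVP in the gas phase is 23.2 kcal/mol above the complex of the two partners, with C7-C3 at 1.63 Å (bond order 0.94), C9-N2 at 2.01 Å (0.68). Still, the point at 75% of that stretch is not the path's end: its energy stands 30.4 kcal/mol above the minimum at the product end of the path. The path as a whole carries a -7.2 kcal/mol reaction energy in electronic energy between the minima at the two ends of the path at B3LYP-D3(BJ)/def2-SVP in the gas phase.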